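One bond has to be made in `Fc1ccc(-c2ccc[n:5][c:8]2[N:3]=[N+:9]=[N-:7])cc1>>Fc1ccc(-c2ccc[n:5]3[n:7][n:9][n:3][c:8]23)cc1`, namely N5-N7, and none has to be broken. As drawn, from left to right, this step is an azide-tetrazole ring closure. The reactant is a pyridine ring with its ring nitrogen N5 bonded to C8, and C8 carries an azide group through N3. The azide chain runs from N3 through N9 to the terminal atom N7 and is drawn with two double bonds, a formal positive charge on N9 and a formal negative charge on N7. N5 carries no substituent in the reactant. The other ring neighbour of C8 is a carbon that bears a para-fluorophenyl group. The new bond joins the ring nitrogen N5 to the chain end N7. The product has no formal charges. Its five-membered ring consists of N5, N7, N9, N3 and C8, and this ring shares N5 and C8 with the six-membered ring, so N5 is now a bridgehead atom bonded to C8, N7 and a ring carbon. C8-N3, drawn as a single bond in the reactant, gains double-bond character. N9-N7 is a bond of the five-membered ring in the product. The para-fluorophenyl group stands on the six-membered ring of the product, on the carbon next to C8. All barriers rest on electronic energies from B3LYP-D3(BJ)/def2-SVP; nothing was optimised in a solvent model: the gas-phase geometries are kept, and the energy in such a model is computed on them as they are; as its zero a barrier has the reactant at its lowest located minimum. In the gas phase this step's barrier is 19.4 kcal/mol; in a conductor-like polarizable continuum model of toluene it is 19.0 kcal/mol: a change of -0.4 kcal/mol. Among the steps counted for the class, 414 in all, the shifts centre on a median of -0.6 kcal/mol, with eight of ten inside -0.9 kcal/mol to -0.2 kcal/mol; this step is one of the counted; it lies within that span. As for a further step of this class, take 0.6 kcal/mol off the value in the gas phase, and the result estimates that step's barrier in the conductor-like model of toluene, the margin being 0.4 kcal/mol, the span's greatest distance from the median; that margin is on the change of medium alone; more than half of the median shift is margin here (0.4 kcal/mol of 0.6 kcal/mol): the direction carries to a further step, the size much less so. Carried out on this step, the rule gives 19.4 kcal/mol less 0.6 kcal/mol, that is 18.8 kcal/mol, while the conductor-like model of toluene gives 19.0 kcal/mol, and that leaves 0.2 kcal/mol, inside the margin; the barrier in the gas phase, left as it is, lies 0.4 kcal/mol from the value computed in the conductor-like model of toluene.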